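In `[H]/N=[C:6](\[O:9]C)[CH:7]=[CH2:4]>>C[O:9][CH2:4][CH:7]=[C:6]=N`, the bond C4-O9 has to form and the bond C6-O9 has to break. O9 carries its methyl group in both structures and moves from C6, the carbon that bears the nitrogen, to C4, the methylene end of the vinyl group. C7 stands between these two carbons and is bonded to both. C7-C4 drops to a single bond, and C6-C7 rises to a double bond. The nitrogen stays doubly bonded to C6, so C6 carries two double bonds in the product. At the saddle point the reacting atoms O9, C6, C7 and C4 form a ring of four atoms.

The saddle point and the minima on both sides were optimised at B3LYP-D3(BJ)/def2-SVP in gas phase, and every other level named here is a single point on those geometries. Three questions are open. How high is the barrier to this shift at the level of the geometry? What reaction energy goes with it? And how far do these numbers differ from level to level?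

Barriers are counted from the minimum at the reactant end of the path; unless something else is named they are given in electronic energy, in the gas phase, at B3LYP-D3(BJ)/def2-SVP. The calculation arrives at a barrier in electronic energy above the minimum at the reactant end of the path at B3LYP-D3(BJ)/def2-SVP in the gas phase that comes to 71.4 kcal/mol. With it goes a reaction energy of 21.4 kcal/mol in electronic energy between the minima at the two ends of the path at B3LYP-D3(BJ)/def2-SVP in the gas phase.

The other levels can be taken one after another. The first single point yields a barrier in electronic energy above the minimum at the reactant end of the path at B3LYP/def2-SVP//B3LYP-D3(BJ)/def2-SVP in the gas phase that comes to 71.6 kcal/mol. Beside it stands a reaction energy of 21.2 kcal/mol in electronic energy between the minima at the two ends of the path at B3LYP/def2-SVP//B3LYP-D3(BJ)/def2-SVP in the gas phase. How far does the dispersion term move the barrier? At B3LYP-D3(BJ)/def2-SVP, in electronic energy, the D3(BJ) dispersion term moves the barrier, counted from the minimum at the reactant end of the path, by 0.3 kcal/mol, which counts as about the same.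

Two further single points remain. What do they give for the same step? The first of the two yields a barrier in electronic energy above the minimum at the reactant end of the path at M06-2X/def2-TZVP//B3LYP-D3(BJ)/def2-SVP in the gas phase that comes to 77.8 kcal/mol. Beside it stands a reaction energy of 20.2 kcal/mol in electronic energy between the minima at the two ends of the path at M06-2X/def2-TZVP//B3LYP-D3(BJ)/def2-SVP in the gas phase. The shift can be stated directly: set against B3LYP-D3(BJ)/def2-SVP, M06-2X/def2-TZVP//B3LYP-D3(BJ)/def2-SVP raises the barrier, counted from the minimum at the reactant end of the path, by 6.5 kcal/mol, both in electronic energy in the gas phase.

The second of the two yields a barrier in electronic energy above the minimum at the reactant end of the path at ωB97M-V/def2-TZVP//B3LYP-D3(BJ)/def2-SVP in the gas phase that comes to 74.4 kcal/mol. Beside it stands a reaction energy of 21.2 kcal/mol in electronic energy between the minima at the two ends of the path at ωB97M-V/def2-TZVP//B3LYP-D3(BJ)/def2-SVP in the gas phase. For this shift of O9, in the same terms, set against B3LYP-D3(BJ)/def2-SVP, ωB97M-V/def2-TZVP//B3LYP-D3(BJ)/def2-SVP raises the barrier, counted from the minimum at the reactant end of the path, by 3.1 kcal/mol, both in electronic energy in the gas phase.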